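I start with what is drawn. The diene is `C=C/C=C\C`, with labels `C/[CH:5]=[CH:4]\[CH:9]=[CH2:1]`. C1 is a bare methylene end. C5, the other end, carries a methyl group. C9 and C4 sit between them. The second molecule is `C/C=C/C=O`, with labels `C/[CH:7]=[CH:2]/C=O`. Its double bond is C2-C7. C2 carries the aldehyde group, C7 a methyl group.

The product is `C[C@@H:7]1[C@H:5](C)[CH:4]=[CH:9][CH2:1][C@H:2]1C=O`. I read the changes off it. C1-C2 forms. C5-C7 forms. C1-C9 drops to a single bond, and C4-C5 drops to a single bond. C2-C7 drops to a single bond. C9-C4 rises to a double bond. So a ring closes, and the two methyl groups end up on neighbouring ring carbons, with the aldehyde group on the next one. At the saddle point the reacting atoms form a ring of six atoms, endo, with the diene s-cis.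

How high is the barrier? And what does that word mean for one saddle point? I need a convention before any number. Here it is: what follows is electronic energy at ωB97M-V/def2-TZVP on geometries from B3LYP-D3(BJ)/def2-SVP in the gas phase wherever nothing else is named, with each barrier counted from the separated molecules.

In that convention I get a barrier in electronic energy above the separated molecules at ωB97M-V/def2-TZVP//B3LYP-D3(BJ)/def2-SVP in the gas phase that comes to 25.3 kcal/mol. That is my reference.

Now I go through the corrections in turn. I begin with the vibrations: going from electronic energy to electronic energy with zero-point energy at B3LYP-D3(BJ)/def2-SVP in the gas phase raises the barrier, counted from the separated molecules, by 2.5 kcal/mol. For the enthalpy the calculation finds a barrier in enthalpy above the separated molecules at ωB97M-V/def2-TZVP//B3LYP-D3(BJ)/def2-SVP in the gas phase that comes to 26.6 kcal/mol. I move on, and going from electronic energy to free energy (harmonic, 1 atm) at B3LYP-D3(BJ)/def2-SVP in the gas phase raises the barrier, counted from the separated molecules, by 16.3 kcal/mol. How are the low modes handled? With that choice made I have a barrier in free energy (low modes after Grimme, 1 atm) above the separated molecules at ωB97M-V/def2-TZVP//B3LYP-D3(BJ)/def2-SVP in the gas phase that comes to 41.9 kcal/mol. Then the standard state. The standard state of a free energy for dissolved species sets every species at a concentration of one mole per litre in place of the pressure of an ideal gas. On that footing the same saddle point shows a barrier in free energy (low modes after Grimme, 1 M) above the separated molecules at ωB97M-V/def2-TZVP//B3LYP-D3(BJ)/def2-SVP in the gas phase that comes to 40.0 kcal/mol.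

I go back to electronic energy and keep the geometries. What do other levels give? Side by side, the barrier in electronic energy above the separated molecules in the gas phase, always with the saddle point and the minima on both sides as optimised at B3LYP-D3(BJ)/def2-SVP, comes to 18.9 kcal/mol at B3LYP-D3(BJ)/def2-SVP, 24.2 kcal/mol at M06-2X/def2-TZVP, 17.3 kcal/mol at PBE0-D3(BJ)/def2-SVP and 25.3 kcal/mol at ωB97M-V/def2-TZVP. I want each as a shift too. One way, set against B3LYP-D3(BJ)/def2-SVP, M06-2X/def2-TZVP//B3LYP-D3(BJ)/def2-SVP raises the barrier, counted from the separated molecules, by 5.3 kcal/mol, both in electronic energy in the gas phase. The other way, set against B3LYP-D3(BJ)/def2-SVP, PBE0-D3(BJ)/def2-SVP//B3LYP-D3(BJ)/def2-SVP lowers the barrier, counted from the separated molecules, by 1.6 kcal/mol, both in electronic energy in the gas phase.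

The medium is left. For toluene, going from the gas phase to a conductor-like polarizable continuum model of toluene at B3LYP-D3(BJ)/def2-SVP, in electronic energy, moves the barrier, counted from the separated molecules, by 0.4 kcal/mol, which counts as about the same. For acetonitrile, going from the gas phase to a conductor-like polarizable continuum model of acetonitrile at B3LYP-D3(BJ)/def2-SVP, in electronic energy, moves the barrier, counted from the separated molecules, by 0.7 kcal/mol, which counts as about the same.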